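Question: in the reaction `C[S@:6](=[O:5])[C:8](C)(C)[CH3:1]>>C[S:6][OH:5].C[C:8](C)=[CH2:1]`, which bonds change between the named atoms, and what correction does its barrier take?

Answer: S6, the sulfur of the sulfoxide `C[S@:6](=[O:5])[C:8](C)(C)[CH3:1]`, carries a methyl group, the oxygen O5 and the carbon C8, and it is drawn with a defined configuration. C8 is the central carbon of a tert-butyl group: besides S6 it bears two methyl groups and C1, the third methyl carbon of that group. H1 is one of the three hydrogens on C1. The reacting atoms lie along one chain, O5, S6, C8, C1, H1, with an oxygen at one end and a hydrogen at the other. O5 and H1 are unbonded on the left side, and the structures carry no formal charges. As drawn, from left to right, this step is a sulfoxide syn elimination.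

One molecule stands on the left and two stand on the right. Five bonds change between the named atoms. The H1-C1 bond breaks, and H1-O5 forms as a new bond. C8-S6 breaks, which separates the sulfur fragment from the carbon skeleton. C1-C8 rises to a double bond. The sulfur and the oxygen stay bonded to each other, drawn with a double bond on the left and a single bond on the right. The methyl group on sulfur and the two methyl groups on C8 carry no changing bond. The products are `C[S:6][OH:5]`, methanesulfenic acid, in which O5 now bears the former H1, and `[CH2:1]=[C:8](C)C`, isobutene, in which C1 is a methylene end and the new double bond joins it to C8.

Counted from the reactant at its lowest located minimum; in this class one molecule passes through the saddle point; all at B3LYP-D3(BJ)/def2-SVP, geometries and harmonic frequencies too, as an ideal gas at 298.15 K and 1 atm. From electronic to Gibbs free energy a barrier adds three changes: zero-point energy, thermal enthalpy, and entropy times minus the temperature. A correction of -3.8 kcal/mol leads from 22.4 kcal/mol in electronic energy to 18.6 kcal/mol in free energy. 66 reactions of the class are counted: their median correction is -4.0 kcal/mol, and four of five run from -4.8 kcal/mol to -3.1 kcal/mol; here it lies inside that range. What to try on a further reaction of the class: take off 4.0 kcal/mol, allow a margin of 0.9 kcal/mol; at least four cases in five stayed inside that. 22.4 kcal/mol less 4.0 kcal/mol leaves 18.4 kcal/mol; computed: 18.6 kcal/mol; the gap, 0.2 kcal/mol, lies inside the margin.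

How often such an estimate holds was counted on some computed cases of the class; for further cases it may hold less often.

B3LYP-D3(BJ)/def2-SVP puts this step's electronic barrier too low: on the same geometries ωB97M-V/def2-TZVP gives 35.1 kcal/mol.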